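What could the forecaster see, and what stayed hidden from it? It had the drawing of one step, `C1C[N+:2]([O-:1])=[CH:5]C1.CC(=O)OC[C:6]#[C:8]C>>CC(=O)OC[C:6]1=[C:8](C)[O:1][N:2]2CCC[C@H:5]21`, along with the bonds that change, the level and the medium, and it had no number of the calculation. The step drawn here, read from left to right, is a 1,3-dipolar cycloaddition of a nitrone to an alkyne. Partner A is `[O-:1][N+:2]1=[CH:5]CCC1`, which bears O1, N2 and C5, and partner B is `C[C:8]#[C:6]COC(C)=O`, which bears C6 and C8. A sceptic reads the drawing before trusting any claim about it. Partner A is a ring of five atoms. In it N2 carries O1 and stands doubly bonded to C5. Partner B is a chain with a triple bond between C6 and C8, with a methyl group on C8 and, on C6, a methylene that carries the ester group. The drawing demands that C5-C6 and O1-C8 form, that C5-N2 drops to a single bond and that C6-C8 drops to a double bond. It leaves open how long the two new bonds are at the transition state, where on the path that point lies, and how high it stands.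

The forecaster reasoned that the ester group would act as a weak inductive acceptor from one carbon away. It expected this to make C6 slightly the more electrophilic alkyne carbon and a partner for C5, mistaking C5 for the nucleophilic end, which in a nitrone is the oxygen. The forecaster mistook the nitrone oxygen, usually counted the harder end, for the softer one and thought it would trail in bond formation. The forecaster concluded that C5-C6 would be the shorter and more developed of the two forming bonds, and that O1-C8 would trail. The forecaster judged the alkyne essentially unactivated and the cyclic nitrone fairly stable. It expected a moderate frontier-orbital gap and an enthalpic barrier of ordinary size. Bringing two molecules into one ordered array should then put an entropy cost on top of that in the free-energy barrier. The forecaster pictured long forming bonds and an alkyne only partly bent at the saddle point. It reasoned that new bonding would still lie beyond that point, and it concluded that the transition state would be central.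

Now to the structure. The calculation reaches a saddle point with a single imaginary frequency of 375i cm-1. How long is the carbon-carbon contact there? The optimised structure has C5-C6 at 2.23 Å at the transition state. The forecast of 2.22 Å for C5-C6 proved 0.01 Å too short, which counts as a hit. And the contact between oxygen and carbon? Here the same structure has O1-C8 at 2.08 Å. The forecast of 2.35 Å for O1-C8 proved 0.27 Å too long. The guess that C5-C6 would be the shorter of the two forming bonds does not hold. The path closes with C5-C6 at 1.51 Å at the product end of the path and O1-C8 at 1.35 Å.

Lengths alone leave the position of the saddle point open, and a measure of bonding is needed. The bond orders are of Wiberg's kind, in the IAO basis and the charges are IAO charges, at B3LYP-D3(BJ)/def2-SVP. How far have the bonds come by that measure? The two forming bonds show a C5-C6 bond order of 0.32 at the transition state and an O1-C8 bond order of 0.32. C5-C6 has covered 32% of the way to its product bond order, and O1-C8 has covered 30% of the way to its product bond order. On average the two forming bonds stand at 31% of their change in bond order. The blind forecast that the transition state would be central does not hold: the saddle point is early. Beside them stand a C5-N2 bond order of 1.37 at the transition state, a C6-C8 bond order of 2.40 and an O1-N2 bond order of 1.23.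

In how many stages does the path run? Along the path the bonds change in one stage, and along the path C5-C6 and O1-C8 change together. The saddle point has a synchronicity of 0.96 at the transition state. Which bond carries the motion across it? Of the stretching of the two forming bonds in the imaginary mode, C5-C6 makes up 52%, and of the stretching of the two forming bonds in the imaginary mode, O1-C8 makes up 48%.

That leaves the height, and a height means nothing until its reference is fixed. Unless the sentence names something else, read every energy as free energy (low modes after Grimme, 1 M) at ωB97M-V/def2-TZVP on geometries from B3LYP-D3(BJ)/def2-SVP in the gas phase and every barrier as measured from the separated molecules. Where does the path finish relative to its start? The calculation arrives at a -36.5 kcal/mol reaction energy at ωB97M-V/def2-TZVP//B3LYP-D3(BJ)/def2-SVP in the gas phase, in free energy (low modes after Grimme, 1 M), between the separate, relaxed molecules of the two sides. Next comes the climb, and what goes into it in electronic energy. The 12.8 kcal/mol of electronic energy to distort partner A, the 13.7 kcal/mol of electronic energy to distort partner B and the electronic interaction energy of -20.8 kcal/mol between them add up to the barrier of 5.7 kcal/mol in electronic energy above the separated molecules at B3LYP-D3(BJ)/def2-SVP in the gas phase. One height remains to be asked for. In free energy the step carries a 25.1 kcal/mol barrier at ωB97M-V/def2-TZVP//B3LYP-D3(BJ)/def2-SVP in the gas phase, in free energy (low modes after Grimme, 1 M), above the separated molecules. The blind forecast of 26.0 kcal/mol for the barrier in free energy (low modes after Grimme, 1 M) above the separated molecules at ωB97M-V/def2-TZVP//B3LYP-D3(BJ)/def2-SVP in the gas phase proved 0.9 kcal/mol too high, which counts as a hit.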